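In `CN1[CH2:7][CH:9]=[C:6](c2ccc(Br)cc2)[CH2:4]1>>Cn1[cH:7][cH:9][c:6](-c2ccc(Br)cc2)[cH:4]1.[H][H]`, the bond to be made is H7-H4, and the bonds to be broken are H7-C7 and C4-H4. The step drawn here, read from left to right, is a loss of dihydrogen from a five-membered ring (a 1,4-elimination across the ring).

The reactant is built on a five-membered ring of four carbon atoms and one nitrogen atom, and the nitrogen carries a methyl group. Going round the ring from the nitrogen, one meets C7, C9, C6 and C4, and C4 closes back onto the nitrogen. The one double bond of the ring joins C9 and C6. C7 and C4 are the two ring carbons bonded to the nitrogen. Each is a methylene carbon with two hydrogens, and one of each pair reacts: H7 on C7 and H4 on C4. H7 and H4 therefore start on different carbons, which are linked through the nitrogen on one path round the ring and through C9 and C6 on the other. The two reacting carbons are not equivalent as drawn: C7 is bonded to C9, which bears one hydrogen, whereas C4 is bonded to C6, which bears a para-bromophenyl group. That group is the one substituent on the ring carbons.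

Two products are drawn: dihydrogen, made of H7 and H4, and a pyrrole. In the pyrrole ring, C7-C9 rises to a double bond and C6-C4 rises to a double bond, while C9-C6 drops to a single bond. C7 and C4 now bear one hydrogen each.

On geometries from B3LYP-D3(BJ)/def2-SVP throughout: electronic energies in the gas phase, with barriers from the reactant at its lowest located minimum. Between B3LYP/def2-SVP and B3LYP-D3(BJ)/def2-SVP this step's barrier moves by -1.5 kcal/mol: from 47.2 kcal/mol to 45.7 kcal/mol. Its class, 149 steps computed alike, has a median of -1.5 kcal/mol for that change, with eight of ten from -2.1 kcal/mol to -0.9 kcal/mol: this step lies inside that span. The barrier at B3LYP/def2-SVP with the class's median added came within 0.6 kcal/mol of the barrier at B3LYP-D3(BJ)/def2-SVP in eight of ten or more of these steps: allow for as much on a next step of the class. Tried on this step: 45.7 kcal/mol expected, 45.7 kcal/mol found at B3LYP-D3(BJ)/def2-SVP: off by 0.0 kcal/mol, inside the allowance.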